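Take the step as drawn, `C[C:9](C)=[N+:6]=[N-:7].CCO[CH:5]=[C:1](C)C>>CCO[C@@H:5]1[N:7]=[N:6][C:9](C)(C)[C:1]1(C)C`, and look at what sits on the reacting atoms. C9 carries two methyl groups and is bonded to N6, which in turn is bonded to N7. In the other molecule, C1 also carries two methyl groups, while C5 carries one hydrogen and an ethoxy group. What must change? C9-C1 forms, and N7-C5 forms. C9-N6 drops to a single bond, and so does C1-C5. The step drawn here, read from left to right, is a 1,3-dipolar cycloaddition of a diazo compound to an alkene.

At the saddle point, the reacting atoms form a ring of five atoms. Note where that structure comes from: the saddle point and the minima on both sides were optimised at B3LYP-D3(BJ)/def2-SVP, and every other level you meet today is a single point on those structures. That leaves you three questions. How high is the barrier at the level of the optimisation? What do the other levels give? How far does each one stand from that first value?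

Let us fix the convention: the level is B3LYP-D3(BJ)/def2-SVP in the gas phase, the energies are given in electronic energy and a barrier is counted from the separated molecules, unless something else is named. On that footing, the calculation arrives at a 14.3 kcal/mol barrier at B3LYP-D3(BJ)/def2-SVP in the gas phase, in electronic energy, above the separated molecules. Now for the single points. The first of them returns a 25.0 kcal/mol barrier at B3LYP/6-31G(d)//B3LYP-D3(BJ)/def2-SVP in the gas phase, in electronic energy, above the separated molecules. In the same basis set, the second comes to a 13.6 kcal/mol barrier at B3LYP-D3(BJ)/6-31G(d)//B3LYP-D3(BJ)/def2-SVP in the gas phase, in electronic energy, above the separated molecules. A change of basis set brings you to a 17.6 kcal/mol barrier at B3LYP-D3(BJ)/def2-TZVP//B3LYP-D3(BJ)/def2-SVP in the gas phase, in electronic energy, above the separated molecules. Back in the basis set of the first two, another functional yields a 16.7 kcal/mol barrier at M06-2X/6-31G(d)//B3LYP-D3(BJ)/def2-SVP in the gas phase, in electronic energy, above the separated molecules.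

And the product side? The level of the optimisation has a -32.1 kcal/mol reaction energy at B3LYP-D3(BJ)/def2-SVP in the gas phase, in electronic energy, between the separate, relaxed molecules of the two sides. Take the single points in the same order. You find a -24.3 kcal/mol reaction energy at B3LYP/6-31G(d)//B3LYP-D3(BJ)/def2-SVP in the gas phase, in electronic energy, between the separate, relaxed molecules of the two sides, and then a -34.6 kcal/mol reaction energy at B3LYP-D3(BJ)/6-31G(d)//B3LYP-D3(BJ)/def2-SVP in the gas phase, in electronic energy, between the separate, relaxed molecules of the two sides. The remaining two are a -27.6 kcal/mol reaction energy at B3LYP-D3(BJ)/def2-TZVP//B3LYP-D3(BJ)/def2-SVP in the gas phase, in electronic energy, between the separate, relaxed molecules of the two sides and a -43.0 kcal/mol reaction energy at M06-2X/6-31G(d)//B3LYP-D3(BJ)/def2-SVP in the gas phase, in electronic energy, between the separate, relaxed molecules of the two sides.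

Now return to the barriers and answer the third question, level by level. For the first single point, set against B3LYP-D3(BJ)/def2-SVP, B3LYP/6-31G(d)//B3LYP-D3(BJ)/def2-SVP raises the barrier, counted from the separated molecules, by 10.7 kcal/mol; both barriers are in electronic energy in the gas phase. For the second, set against B3LYP-D3(BJ)/def2-SVP, B3LYP-D3(BJ)/6-31G(d)//B3LYP-D3(BJ)/def2-SVP moves the barrier, counted from the separated molecules, by 0.7 kcal/mol: the two values count as about the same; both barriers are in electronic energy in the gas phase. For the third, set against B3LYP-D3(BJ)/def2-SVP, B3LYP-D3(BJ)/def2-TZVP//B3LYP-D3(BJ)/def2-SVP raises the barrier, counted from the separated molecules, by 3.3 kcal/mol; both barriers are in electronic energy in the gas phase. And for the fourth, set against B3LYP-D3(BJ)/def2-SVP, M06-2X/6-31G(d)//B3LYP-D3(BJ)/def2-SVP raises the barrier, counted from the separated molecules, by 2.4 kcal/mol; both barriers are in electronic energy in the gas phase. Outside that comparison, ωB97M-V/def2-TZVP, which benchmarks usually find more accurate, gives this step a barrier of 18.6 kcal/mol and a reaction energy of -41.4 kcal/mol on the same geometries.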